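`Br[C:6]([CH:2]=[CH2:4])=[CH2:1].COCC[CH:5]=[O:8]`

Note to self, for the next reread. A bromine is bonded to C6, and C6 is bonded to C1, a methylene end, and to C2, which carries the second methylene end, C4. In the aldehyde, C5 is double-bonded to O8 and carries one hydrogen and a methoxyethyl chain. The reaction as drawn: `Br[C:6]([CH:2]=[CH2:4])=[CH2:1].COCC[CH:5]=[O:8]>>COCC[C@@H:5]1[CH2:4][CH:2]=[C:6](Br)[CH2:1][O:8]1`. As drawn, from left to right, this step is a hetero-Diels-Alder reaction of a diene with a heterodienophile.

Reading the product against the two starting molecules, C4-C5 forms and C1-O8 forms, and a six-membered ring with one oxygen closes. C2-C6 rises to a double bond. C4-C2 drops to a single bond, C6-C1 drops to a single bond, and C5-O8 drops to a single bond. The bromine stays on C6 and the chain stays on C5.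

At the saddle point the reacting atoms form a ring of six atoms, and the calculation labels this shape exo. The saddle point and the minima on both sides were optimised at B3LYP-D3(BJ)/def2-SVP; every other level below is a single point on those geometries. How far does each single point stand from the geometry's own level? How high is the barrier at each one? And what becomes of the reaction energy? The setting, unless another is named: electronic energy, B3LYP-D3(BJ)/def2-SVP, the gas phase, with a barrier measured from the separated molecules.

Shifts come first, one functional name after another, one basis set after another. Set against B3LYP-D3(BJ)/def2-SVP, B3LYP/def2-SVP//B3LYP-D3(BJ)/def2-SVP raises the barrier, counted from the separated molecules, by 8.6 kcal/mol; both barriers are in electronic energy in the gas phase. With the next functional name, set against B3LYP-D3(BJ)/def2-SVP, PBE0-D3(BJ)/def2-SVP//B3LYP-D3(BJ)/def2-SVP lowers the barrier, counted from the separated molecules, by 1.6 kcal/mol; both barriers are in electronic energy in the gas phase. Keeping that name and taking the next basis set, set against B3LYP-D3(BJ)/def2-SVP, PBE0-D3(BJ)/def2-TZVP//B3LYP-D3(BJ)/def2-SVP raises the barrier, counted from the separated molecules, by 2.5 kcal/mol; both barriers are in electronic energy in the gas phase. With a third functional name, set against B3LYP-D3(BJ)/def2-SVP, ωB97M-V/def2-TZVP//B3LYP-D3(BJ)/def2-SVP raises the barrier, counted from the separated molecules, by 7.2 kcal/mol; both barriers are in electronic energy in the gas phase. For the last name in line, set against B3LYP-D3(BJ)/def2-SVP, ωB97X-D/def2-TZVP//B3LYP-D3(BJ)/def2-SVP raises the barrier, counted from the separated molecules, by 8.3 kcal/mol; both barriers are in electronic energy in the gas phase.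

Now the barriers themselves, in the same order, with the geometry's own level at the head. With the saddle point and the minima on both sides kept as optimised at B3LYP-D3(BJ)/def2-SVP, the barrier in electronic energy above the separated molecules in the gas phase comes to 18.7 kcal/mol at B3LYP-D3(BJ)/def2-SVP, 27.3 kcal/mol at B3LYP/def2-SVP, 17.1 kcal/mol at PBE0-D3(BJ)/def2-SVP, 21.2 kcal/mol at PBE0-D3(BJ)/def2-TZVP, 25.9 kcal/mol at ωB97M-V/def2-TZVP and 27.0 kcal/mol at ωB97X-D/def2-TZVP.

Next, the two ends of the step, in that order again. The series opens with a reaction energy that comes to -29.1 kcal/mol in electronic energy between the separate, relaxed molecules of the two sides at B3LYP-D3(BJ)/def2-SVP in the gas phase. Next stands a reaction energy that comes to -23.3 kcal/mol in electronic energy between the separate, relaxed molecules of the two sides at B3LYP/def2-SVP//B3LYP-D3(BJ)/def2-SVP in the gas phase. The third entry is a reaction energy that comes to -37.6 kcal/mol in electronic energy between the separate, relaxed molecules of the two sides at PBE0-D3(BJ)/def2-SVP//B3LYP-D3(BJ)/def2-SVP in the gas phase. The fourth is a reaction energy that comes to -32.4 kcal/mol in electronic energy between the separate, relaxed molecules of the two sides at PBE0-D3(BJ)/def2-TZVP//B3LYP-D3(BJ)/def2-SVP in the gas phase. Then comes a reaction energy that comes to -29.5 kcal/mol in electronic energy between the separate, relaxed molecules of the two sides at ωB97M-V/def2-TZVP//B3LYP-D3(BJ)/def2-SVP in the gas phase. The series closes with a reaction energy that comes to -28.4 kcal/mol in electronic energy between the separate, relaxed molecules of the two sides at ωB97X-D/def2-TZVP//B3LYP-D3(BJ)/def2-SVP in the gas phase.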